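`CC[C:5]([CH:4]=[CH2:1])=[CH2:9].O=C[C:6](Cl)=[CH2:7]`

Student: If a paper quotes a barrier for this cycloaddition, how far does the number depend on the level it was taken at?

Tutor: Begin with the bonds. C1-C6 forms and C9-C7 forms, and these two new bonds join `[CH2:1]=[CH:4][C:5](=[CH2:9])CC` to `[CH2:7]=[C:6](Cl)C=O`. Within the diene, C1-C4 drops to a single bond and C5-C9 drops to a single bond, while C4-C5 rises to a double bond. In the other partner, C6-C7 drops to a single bond. C6 carries the chlorine and the aldehyde group, C5 carries the ethyl group, and the product `CCC1=CC[C@](Cl)(C=O)CC1` holds a ring of six carbon atoms. At the saddle point the reacting atoms form a ring of six atoms, the diene is s-cis, and the approach is endo.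

The saddle point and the minima on both sides were optimised at B3LYP-D3(BJ)/def2-SVP; every other level is a single point on those geometries. How high is the barrier at each level? How far does each of the other levels stand from the geometry's own? A convention comes before any energy: unless something else is named, an energy here is an electronic energy at B3LYP-D3(BJ)/def2-SVP in the gas phase, and a barrier is counted from the separated molecules.

Now the barriers, level by level: with the saddle point and the minima on both sides kept as optimised at B3LYP-D3(BJ)/def2-SVP, the barrier in electronic energy above the separated molecules in the gas phase comes to 5.3 kcal/mol at B3LYP-D3(BJ)/def2-SVP, 9.6 kcal/mol at M06-2X/6-31G(d), 7.2 kcal/mol at PBE0-D3(BJ)/def2-TZVP and 11.9 kcal/mol at ωB97X-D/6-311+G(d,p).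

The reaction energies deserve a paragraph of their own. The geometry's own level gives a reaction energy of -49.2 kcal/mol in electronic energy between the separate, relaxed molecules of the two sides at B3LYP-D3(BJ)/def2-SVP in the gas phase. Next in the same order of levels comes a reaction energy of -53.6 kcal/mol in electronic energy between the separate, relaxed molecules of the two sides at M06-2X/6-31G(d)//B3LYP-D3(BJ)/def2-SVP in the gas phase. Then there is a reaction energy of -52.4 kcal/mol in electronic energy between the separate, relaxed molecules of the two sides at PBE0-D3(BJ)/def2-TZVP//B3LYP-D3(BJ)/def2-SVP in the gas phase. The remaining level yields a reaction energy of -50.9 kcal/mol in electronic energy between the separate, relaxed molecules of the two sides at ωB97X-D/6-311+G(d,p)//B3LYP-D3(BJ)/def2-SVP in the gas phase.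

That leaves your question proper, the shifts against the geometry's own level. In electronic energy in the gas phase, the change from B3LYP-D3(BJ)/def2-SVP to M06-2X/6-31G(d)//B3LYP-D3(BJ)/def2-SVP raises the barrier, counted from the separated molecules, by 4.3 kcal/mol. In electronic energy in the gas phase, the change from B3LYP-D3(BJ)/def2-SVP to PBE0-D3(BJ)/def2-TZVP//B3LYP-D3(BJ)/def2-SVP raises the barrier, counted from the separated molecules, by 1.9 kcal/mol. In electronic energy in the gas phase, the change from B3LYP-D3(BJ)/def2-SVP to ωB97X-D/6-311+G(d,p)//B3LYP-D3(BJ)/def2-SVP raises the barrier, counted from the separated molecules, by 6.6 kcal/mol.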